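What has to be made and broken in `C/[N:8]=[N+:9](\C)[N-:4]C(=O)C(F)(F)F.c1csc([C:2]#[CH:6])c1>>C[N:8]1[N:9](C)[N:4](C(=O)C(F)(F)F)[CH:6]=[C:2]1c1cccs1`? Two bonds form, N8-C2 and N4-C6, and no drawn bond breaks outright. N8-N9 drops to a single bond, and C2-C6 drops to a double bond. C2 carries the thiophene ring and C6 a hydrogen; N4 carries the trifluoroacetyl group, and N8 and N9 carry a methyl group each. The new ring of the product holds N8, N9, N4, C6 and C2, five atoms in all. The step drawn here, read from left to right, is a 1,3-dipolar cycloaddition of an azimine to an alkyne.

A careful reader asks next where the structures come from. The reacting atoms form a ring of five atoms at the saddle point, and that saddle point and the minima on both sides were optimised at B3LYP-D3(BJ)/def2-SVP in the gas phase. Every other level here is a single point on those structures. Three questions stand open. How high is the barrier at the geometry's own level? What does each other level give? How far does each stand from the geometry's own value?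

The level is B3LYP-D3(BJ)/def2-SVP in the gas phase and the energies are given in electronic energy, unless something else is named; a barrier is counted from the separated molecules. The optimised structures carry a barrier of 5.3 kcal/mol in electronic energy above the separated molecules at B3LYP-D3(BJ)/def2-SVP in the gas phase. Taking the levels one functional after another, the calculation next arrives at a barrier of 15.6 kcal/mol in electronic energy above the separated molecules at B3LYP/def2-SVP//B3LYP-D3(BJ)/def2-SVP in the gas phase. The following single point brings a barrier of 4.3 kcal/mol in electronic energy above the separated molecules at PBE0-D3(BJ)/def2-SVP//B3LYP-D3(BJ)/def2-SVP in the gas phase. Keeping that functional and changing the basis set leads to a barrier of 9.7 kcal/mol in electronic energy above the separated molecules at PBE0-D3(BJ)/def2-TZVP//B3LYP-D3(BJ)/def2-SVP in the gas phase. The remaining single point yields a barrier of 13.9 kcal/mol in electronic energy above the separated molecules at M06-2X/def2-TZVP//B3LYP-D3(BJ)/def2-SVP in the gas phase.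

What of the two ends of the path, taken in the same order? The step carries a -66.7 kcal/mol reaction energy in electronic energy between the separate, relaxed molecules of the two sides at B3LYP-D3(BJ)/def2-SVP in the gas phase. Next stands a -57.3 kcal/mol reaction energy in electronic energy between the separate, relaxed molecules of the two sides at B3LYP/def2-SVP//B3LYP-D3(BJ)/def2-SVP in the gas phase. The third entry is a -75.1 kcal/mol reaction energy in electronic energy between the separate, relaxed molecules of the two sides at PBE0-D3(BJ)/def2-SVP//B3LYP-D3(BJ)/def2-SVP in the gas phase. The change of basis set brings a -65.2 kcal/mol reaction energy in electronic energy between the separate, relaxed molecules of the two sides at PBE0-D3(BJ)/def2-TZVP//B3LYP-D3(BJ)/def2-SVP in the gas phase. The remaining value is a -61.0 kcal/mol reaction energy in electronic energy between the separate, relaxed molecules of the two sides at M06-2X/def2-TZVP//B3LYP-D3(BJ)/def2-SVP in the gas phase.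

Now the last question, how far each barrier stands from the geometry's own value. Taking the levels in the order used above, set against B3LYP-D3(BJ)/def2-SVP, B3LYP/def2-SVP//B3LYP-D3(BJ)/def2-SVP raises the barrier, counted from the separated molecules, by 10.3 kcal/mol, both in electronic energy in the gas phase. For the next single point, set against B3LYP-D3(BJ)/def2-SVP, PBE0-D3(BJ)/def2-SVP//B3LYP-D3(BJ)/def2-SVP moves the barrier, counted from the separated molecules, by 1.0 kcal/mol, which counts as about the same, both in electronic energy in the gas phase. With the change of basis set, set against B3LYP-D3(BJ)/def2-SVP, PBE0-D3(BJ)/def2-TZVP//B3LYP-D3(BJ)/def2-SVP raises the barrier, counted from the separated molecules, by 4.5 kcal/mol, both in electronic energy in the gas phase. Finally, set against B3LYP-D3(BJ)/def2-SVP, M06-2X/def2-TZVP//B3LYP-D3(BJ)/def2-SVP raises the barrier, counted from the separated molecules, by 8.6 kcal/mol, both in electronic energy in the gas phase.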